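Start with the groups around the reacting atoms as you see them drawn, a fluorophenyl ring on one reacting carbon and an acetoxy group on another: `Fc1ccccc1[C:2]#[N+:5][S-:6].CC(=O)O[CH:4]=[CH2:8]>>CC(=O)O[C@H:4]1[C:2](c2ccccc2F)=[N:5][S:6][CH2:8]1`. The step drawn here, read from left to right, is a 1,3-dipolar cycloaddition of a nitrile sulfide to an alkene.

Take the left-hand molecule. You have a chain of three reacting atoms, C2, N5 and S6. C2 is triply bonded to N5, N5 carries a formal plus charge, and S6 at the end carries a formal minus charge. What does C2 bear besides N5? A benzene ring, with a fluorine on the ring carbon next to the point of attachment. S6 is bonded to N5 alone.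

Now the second molecule. C4 and C8 share a double bond. C4 bears one hydrogen and the oxygen of the acetoxy group, and C8 is a methylene end with two hydrogens. Is any charge drawn on this molecule? None.

Which bonds change? The labels tell you. C2-C4 forms, so the carbon with the fluorophenyl ring meets the carbon with the acetoxy group. S6-C8 forms, so the sulfur end meets the methylene end. C4-C8 drops to a single bond, and C2-N5, triple on the left, is a double bond on the right.

What is new in the product? You get a five-membered ring of three carbons, one nitrogen and one sulfur, and the formal charges are gone. C2 now bears the fluorophenyl ring and a double bond to nitrogen, C4 is a stereocentre with its hydrogen and acetoxy group, and C8 is a methylene group bonded to sulfur.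

On geometries from B3LYP-D3(BJ)/def2-SVP throughout: electronic energies in the gas phase, with barriers from the separated molecules. From B3LYP-D3(BJ)/def2-SVP to ωB97M-V/def2-TZVP this step's barrier goes from 5.8 kcal/mol to 9.9 kcal/mol: by +4.1 kcal/mol. Among the 453 steps of its class computed alike the median move is +5.1 kcal/mol; between +4.1 kcal/mol and +6.2 kcal/mol lie eight of ten: this step lies at the lower edge of that span. A next step of this class computed alike: its barrier at B3LYP-D3(BJ)/def2-SVP plus the class's median, give or take 1.1 kcal/mol, is what to expect at ωB97M-V/def2-TZVP: it held in eight of ten or more of these steps. For this step too the sum came within the allowance: 10.9 kcal/mol, 1.0 kcal/mol from its barrier at ωB97M-V/def2-TZVP.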